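What stands on the reacting atoms of `[N-:7]=[N+:8]=[O:4].C[C:3](C)=[CH:5]C1CCCC1>>C[C:3]1(C)[N:7]=[N:8][O:4][C@@H:5]1C1CCCC1`? C3 carries two methyl groups, and C5 carries one hydrogen and a cyclopentyl ring. The other molecule is a chain of three atoms, N7, N8 and O4, with a negative formal charge on N7 and a positive one on N8. Two bonds must form, O4-C5 and N7-C3. C5-C3 drops to a single bond, and O4-N8 drops to a single bond. The product holds a five-membered ring. The step drawn here, read from left to right, is a 1,3-dipolar cycloaddition of nitrous oxide to an alkene.

How high should the barrier be? The forecaster reasoned that nitrous oxide was a very poor dipole whose frontier orbitals lay far from those of a simple alkene. The forecaster judged the bending of the linear dipole expensive. Substituents on both alkene ends were expected to add cost. And how much energy should the step release? The forecaster reasoned that two sigma bonds would be gained for two pi bonds lost. The forecaster thought a nitrogen-nitrogen double bond next to oxygen a weak arrangement. The forecaster expected the lost stabilisation of the dipole to eat much of the gain. The step should still run downhill in electronic energy.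

The word barrier needs pinning down before any number is trusted. Energies are given in electronic energy at ωB97M-V/def2-TZVP//B3LYP-D3(BJ)/def2-SVP in the gas phase and a barrier is counted from the separated molecules, unless something else is named. On these terms the calculation arrives at a barrier of 28.2 kcal/mol in electronic energy above the separated molecules at ωB97M-V/def2-TZVP//B3LYP-D3(BJ)/def2-SVP in the gas phase. The blind forecast of 31.0 kcal/mol for the barrier in electronic energy above the separated molecules at ωB97M-V/def2-TZVP//B3LYP-D3(BJ)/def2-SVP in the gas phase lies 2.8 kcal/mol over the calculated value.

Is bare electronic energy enough? Vibrations enter with a barrier of 29.3 kcal/mol in electronic energy with zero-point energy above the separated molecules at ωB97M-V/def2-TZVP//B3LYP-D3(BJ)/def2-SVP in the gas phase. Enthalpy comes next, with a barrier of 28.4 kcal/mol in enthalpy above the separated molecules at ωB97M-V/def2-TZVP//B3LYP-D3(BJ)/def2-SVP in the gas phase. The free energy of activation is the gap in free energy between the saddle point and the starting molecules, the quantity that enters a rate expression. The harmonic treatment yields a barrier of 41.1 kcal/mol in free energy (harmonic, 1 atm) above the separated molecules at ωB97M-V/def2-TZVP//B3LYP-D3(BJ)/def2-SVP in the gas phase. What do the low modes do? Their treatment yields a barrier of 41.1 kcal/mol in free energy (low modes after Grimme, 1 atm) above the separated molecules at ωB97M-V/def2-TZVP//B3LYP-D3(BJ)/def2-SVP in the gas phase. The standard state is the remaining question, and here stands a barrier of 39.2 kcal/mol in free energy (harmonic, 1 M) above the separated molecules at ωB97M-V/def2-TZVP//B3LYP-D3(BJ)/def2-SVP in the gas phase. Beside it stands a barrier of 39.2 kcal/mol in free energy (low modes after Grimme, 1 M) above the separated molecules at ωB97M-V/def2-TZVP//B3LYP-D3(BJ)/def2-SVP in the gas phase.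

How much hangs on the method, with the structures held fixed? Keeping the structures of the saddle point and of the minima on both sides as B3LYP-D3(BJ)/def2-SVP gave them, the barrier in electronic energy above the separated molecules in the gas phase is 22.6 kcal/mol at B3LYP-D3(BJ)/def2-SVP, 20.8 kcal/mol at B3LYP-D3(BJ)/6-31G(d), 27.5 kcal/mol at ωB97X-D/6-311+G(d,p) and 28.2 kcal/mol at ωB97M-V/def2-TZVP. Two of these can be read as shifts. Set against B3LYP-D3(BJ)/def2-SVP, B3LYP-D3(BJ)/6-31G(d)//B3LYP-D3(BJ)/def2-SVP lowers the barrier, counted from the separated molecules, by 1.8 kcal/mol; both barriers are in electronic energy in the gas phase. Set against B3LYP-D3(BJ)/def2-SVP, ωB97X-D/6-311+G(d,p)//B3LYP-D3(BJ)/def2-SVP raises the barrier, counted from the separated molecules, by 4.9 kcal/mol; both barriers are in electronic energy in the gas phase.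

What happens on leaving the gas phase? With toluene, the barrier, counted from the separated molecules, moves by 0.0 kcal/mol on the way from the gas phase into a conductor-like polarizable continuum model of toluene, at B3LYP-D3(BJ)/def2-SVP, in electronic energy: the two values count as about the same, and the barrier, counted from the separated molecules, moves by 0.4 kcal/mol on the way from the gas phase into the SMD (solvation model based on density) continuum model of toluene, at B3LYP-D3(BJ)/def2-SVP, in electronic energy: the two values count as about the same. With acetonitrile, the barrier, counted from the separated molecules, moves by 0.1 kcal/mol on the way from the gas phase into a conductor-like polarizable continuum model of acetonitrile, at B3LYP-D3(BJ)/def2-SVP, in electronic energy: the two values count as about the same, and the barrier, counted from the separated molecules, falls by 1.2 kcal/mol on the way from the gas phase into the SMD (solvation model based on density) continuum model of acetonitrile, at B3LYP-D3(BJ)/def2-SVP, in electronic energy.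

Where does the step lead? The path ends with a -11.3 kcal/mol reaction energy in electronic energy between the minima at the two ends of the path at ωB97M-V/def2-TZVP//B3LYP-D3(BJ)/def2-SVP in the gas phase. Its counterpart is a -4.3 kcal/mol reaction energy in electronic energy between the minima at the two ends of the path at B3LYP-D3(BJ)/def2-SVP in the gas phase. The separate molecules show a -15.3 kcal/mol reaction energy in electronic energy between the separate, relaxed molecules of the two sides at ωB97M-V/def2-TZVP//B3LYP-D3(BJ)/def2-SVP in the gas phase. The blind forecast of -12.0 kcal/mol for the reaction energy in electronic energy between the separate, relaxed molecules of the two sides at ωB97M-V/def2-TZVP//B3LYP-D3(BJ)/def2-SVP in the gas phase lies 3.3 kcal/mol over the calculated value.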